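`C[C:4](C)=[S+:9][O-:5].C[C:8]#[C:1]c1ccccc1F`

Two methyl groups sit on C4, which is double-bonded to a positively charged sulfur, S9. That sulfur also carries O5, an oxygen with a negative formal charge. The second molecule has a carbon-carbon triple bond, C1-C8, with a methyl group on C8 and, on C1, a phenyl ring whose fluorine stands on the ring carbon next to the point of attachment. The two molecules and their product, with the reacting atoms labelled, are `C[C:4](C)=[S+:9][O-:5].C[C:8]#[C:1]c1ccccc1F>>C[C:4]1(C)[S:9][O:5][C:8](C)=[C:1]1c1ccccc1F`. As drawn, from left to right, this step is a 1,3-dipolar cycloaddition of a sulfine (a thiocarbonyl oxide) to an alkyne.

Which atoms join across the two molecules? The new bond C4-C1 ties C4 to the alkyne carbon that bears the fluorophenyl ring. The new bond O5-C8 ties O5 to the alkyne carbon that bears the methyl group.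

What becomes of the bonds already present at these atoms? None is lost outright. C4-S9 drops to a single bond, and C1-C8 drops to a double bond. S9 and O5 lose their formal charges.

What stands on the product side? It is one neutral molecule with a five-membered ring of three carbons, one sulfur and one oxygen, in which the sulfur and the oxygen are bonded to each other. Its one carbon-carbon double bond outside the phenyl ring lies within this five-membered ring.

The comparison is of electronic energies in the gas phase; a reaction energy is the difference between the separate, relaxed molecules of the two sides; both levels are run on one set of geometries, from B3LYP-D3(BJ)/def2-SVP. This step's reaction energy is -57.0 kcal/mol at B3LYP-D3(BJ)/def2-SVP and -47.8 kcal/mol at ωB97M-V/def2-TZVP, a shift of +9.2 kcal/mol. Within the class, over 679 counted steps, the same change of level shifts the reaction energy by +11.6 kcal/mol in the median, by +9.0 kcal/mol to +13.7 kcal/mol in eight of ten; among those counted, this step lies inside that span. On a further step of the class, add 11.6 kcal/mol to the value at B3LYP-D3(BJ)/def2-SVP, and the result estimates that step's reaction energy at ωB97M-V/def2-TZVP, usually to within 2.6 kcal/mol, that span's farthest reach from its median; such a margin covers the move from one level to the other and says nothing of the error left at the second. On this step: -57.0 kcal/mol plus 11.6 kcal/mol gives -45.4 kcal/mol; at ωB97M-V/def2-TZVP the calculation gives -47.8 kcal/mol, a gap of 2.4 kcal/mol, inside the margin.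

How often such an estimate holds was counted on some computed cases of the class; for further cases it may hold less often.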